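The azide `N#CC[N:6]=[N+:3]=[N-:2]` and the alkyne `C[C:9]#[C:7]c1ccccc1F` bear substituents on every reacting end but one. In the azide, N6 carries the cyanomethyl group, whose cyano group stands one methylene away from that nitrogen. N3 lies in the middle of the chain, and the terminal N2 carries no substituent. In the alkyne, neither carbon of the triple bond bears a hydrogen: C9 carries a methyl group, and C7 carries a phenyl ring with a fluorine in the ortho position. Both products contain a five-membered triazole ring, and two bonds form on each path. The fork lies in which end of the azide meets which end of the alkyne. On path 2, drawn as `N#CC[N:6]=[N+:3]=[N-:2].C[C:9]#[C:7]c1ccccc1F>>C[c:9]1[n:2][n:3][n:6](CC#N)[c:7]1-c1ccccc1F`, N6-C7 forms and N2-C9 forms. On path 1, drawn as `N#CC[N:6]=[N+:3]=[N-:2].C[C:9]#[C:7]c1ccccc1F>>C[c:9]1[n:6](CC#N)[n:3][n:2][c:7]1-c1ccccc1F`, N6-C9 forms and N2-C7 forms. In the product of path 2, the cyanomethyl group on N6 and the fluorophenyl ring on C7 stand on adjacent ring atoms. In the product of path 1, the cyanomethyl group on N6 stands beside the methyl group on C9, and the aryl ring on C7 stands beside the bare N2.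

From these structures, the forecaster argued that two effects should point the same way. The forecaster reasoned that the cyanomethyl arm and the fluorophenyl ring would get in each other's way on path 2 as the ring closes. Path 1 should be far less encumbered, with the bare N2 beside the aryl carbon. The forecaster thought that conjugation with the aryl ring would make C7 the carbon best able to carry charge. It mistook the bare N2 for the more nucleophilic end, which in an azide is the substituted nitrogen, and on that premise reasoned that N2 with C7 would be the better electronic match. The forecaster judged that these preferences would reinforce each other. The forecaster expected that path 1 would have the lower barrier, and that a clear gap would separate it from path 2.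

Here the level is ωB97M-V/def2-TZVP//B3LYP-D3(BJ)/def2-SVP in the gas phase, energies are told in electronic energy and a barrier is measured from the separated molecules, save where something else is named. The blind forecast that path 1 would have the lower barrier does not hold: the barrier in electronic energy above the separated molecules at ωB97M-V/def2-TZVP//B3LYP-D3(BJ)/def2-SVP in the gas phase on path 2, 18.5 kcal/mol, is lower than that on path 1, 20.5 kcal/mol. As for the size of the gap, the blind forecast of 2.5 kcal/mol for the gap by which path 1 would lie below the other, both barriers taken in electronic energy above the separated molecules at ωB97M-V/def2-TZVP//B3LYP-D3(BJ)/def2-SVP in the gas phase, came out 4.5 kcal/mol too large. Path 2 is favoured over path 1, of the paths computed, and the barrier in electronic energy above the separated molecules at ωB97M-V/def2-TZVP//B3LYP-D3(BJ)/def2-SVP in the gas phase of path 1 lies 2.0 kcal/mol above that of path 2. The two ring products can be set side by side as well: the reaction energy in electronic energy between the separate, relaxed molecules of the two sides at ωB97M-V/def2-TZVP//B3LYP-D3(BJ)/def2-SVP in the gas phase on path 2, -73.4 kcal/mol, is lower than that on path 1, -71.8 kcal/mol.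

How far have the new bonds come at each saddle point? By bond order is meant the Wiberg bond order in the IAO basis, by charge the IAO charge, at B3LYP-D3(BJ)/def2-SVP. Start with path 2, where N6-C7 and N2-C9 are the new bonds. There, N6-C7 has covered 19% of the way to its product bond order at the transition state of path 2, while N2-C9 has covered 24% of the way to its product bond order. At the transition state of path 2, N2-C9 and N6-C7 are about equally far along. The same question goes to path 1, with N6-C9 and N2-C7 as the new bonds. Here, N6-C9 has covered 22% of the way to its product bond order at the transition state of path 1, while N2-C7 has covered 21% of the way to its product bond order. N6-C9 and N2-C7 are about equally far along at the transition state of path 1. Placed on the way from reactants to products, the transition state is early in both paths.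

What charges do the reacting atoms carry at these two points? For the substituted nitrogen, the charge on N6 at the transition state of path 2, -0.22 e, and that at the transition state of path 1, -0.22 e, are about the same. The terminal nitrogen shows a charge of -0.14 e on N2 at the transition state of path 2 and a charge of -0.12 e on N2 at the transition state of path 1. The alkyne carbons of path 2 show a charge of -0.03 e on C7 at the transition state of path 2 and a charge of -0.02 e on C9. Those of path 1 show a charge of -0.07 e on C7 at the transition state of path 1 and a charge of 0.01 e on C9.

Last comes a second pair of barriers, and in it the barrier in electronic energy above the separated molecules at B3LYP-D3(BJ)/def2-SVP in the gas phase on path 1, 15.2 kcal/mol, is higher than that on path 2, 12.8 kcal/mol.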